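We begin with what the drawing gives us: `CO[CH:10]=[CH2:2].O=[N+]([O-])c1cccc([C:6](=[O:7])[O:8][OH:3])c1>>CO[C@@H:10]1[CH2:2][O:3]1.O=[N+]([O-])c1cccc([C:6]([OH:7])=[O:8])c1`. On C10 sits a methoxy group, and C2 is the bare methylene end of the double bond. O3 carries H3 and is bonded to O8, and O8 and O7 both sit on C6. On that same C6 stands the aryl group, and this is the one thing we change: the 3-nitrophenyl group in the drawing, the 4-chlorophenyl group in `[O:7]=[C:6]([O:8][OH:3])c1ccc(Cl)cc1`. Both oxygens on C6 take part: O3-O8 breaks and H3-O7 forms. Around O3, C2-O3 and C10-O3 form and O3-H3 breaks.

What does this swap do to the barrier? And at each transition state, how far has each of these bonds come? Read every energy as electronic energy at ωB97M-V/def2-TZVP on geometries from B3LYP-D3(BJ)/def2-SVP in the gas phase unless the sentence names something else, and every barrier as measured from the separated molecules. For the swap itself, from the 4-chlorophenyl member to the 3-nitrophenyl member the barrier in electronic energy above the separated molecules at ωB97M-V/def2-TZVP//B3LYP-D3(BJ)/def2-SVP in the gas phase goes down by 1.7 kcal/mol, from 20.0 kcal/mol to 18.3 kcal/mol.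

Now we go to the transition states. Bond orders are Wiberg bond orders in the IAO basis and charges are IAO charges, at B3LYP-D3(BJ)/def2-SVP. The group stands on C6, and O8 is bonded to C6. The bond to ask about now is O3-O8. We take the 3-nitrophenyl member: O3-O8 is further along than O3-H3 at the transition state of the 3-nitrophenyl member, and O3-O8 is further along than H3-O7 at the transition state of the 3-nitrophenyl member. Then we turn to the other member: at the transition state of the 4-chlorophenyl member, O3-H3 is less advanced than O3-O8, and at the transition state of the 4-chlorophenyl member, H3-O7 is less advanced than O3-O8.

What about the two new bonds to O3? C2-O3 is further along than C10-O3 at the transition state of the 3-nitrophenyl member, and at the transition state of the 4-chlorophenyl member, C2-O3 is further along than C10-O3. How does C2-O3 stand beside the hydrogen arriving on O7? C2-O3 is further along than H3-O7 at the transition state of the 3-nitrophenyl member, and at the transition state of the 4-chlorophenyl member, H3-O7 is less advanced than C2-O3.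

Where on the path do these saddle points sit? The transition state is early in both members. We set the two members side by side, bond by bond and atom by atom: the two members are about the same in the share of its change in bond order that C2-O3 has made, the share of its change in bond order that C10-O3 has made, the share of its change in bond order that H3-O7 has made, the share of its change in bond order that O3-H3 has made, the share of its change in bond order that O3-O8 has made, the charge on C2, the charge on C10, the charge on O3, the charge on H3, the charge on O8 and the charge on O7, all at the transition state.

The step ends at `CO[C@@H:10]1[CH2:2][O:3]1`, with O3 bridging C2 and C10, beside the acid `O=C(O)c1cccc([N+](=O)[O-])c1`. For the two ends of the path, the reaction energy in electronic energy between the separate, relaxed molecules of the two sides at ωB97M-V/def2-TZVP//B3LYP-D3(BJ)/def2-SVP in the gas phase for the 4-chlorophenyl member, -50.0 kcal/mol, and that for the 3-nitrophenyl member, -50.8 kcal/mol, are about the same.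

We close on the barrier at the level of the geometries: the barrier in electronic energy above the separated molecules at B3LYP-D3(BJ)/def2-SVP in the gas phase for the 3-nitrophenyl member, 6.7 kcal/mol, is lower than that for the 4-chlorophenyl member, 8.3 kcal/mol.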